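`C[C:9]1=[C:11](C(F)(F)F)[CH2:8][CH:4]=[CH:1][CH2:10]1`

A: The methyl group sits on C9, next to C10, and the trifluoromethyl group sits on C11, next to C8. C10 and C8 are the two ring carbons that carry two hydrogens each, among them H10 on C10 and H8 on C8. Neither group stands on those two carbons. The step as drawn is `C[C:9]1=[C:11](C(F)(F)F)[CH2:8][CH:4]=[CH:1][CH2:10]1>>C[c:9]1[c:11](C(F)(F)F)[cH:8][cH:4][cH:1][cH:10]1.[H][H]`.

B: Which bonds change?

A: The step drawn here, read from left to right, is a loss of dihydrogen from a cyclohexa-1,4-diene to an arene. Read from the drawing, the C10-H10 and H8-C8 bonds break and the H8-H10 bond forms. The ring holds six carbons on both sides of the arrow.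

B: What would one expect from the structures alone?

A: The forecaster pictured both bonds stretching in concert while the two hydrogens join across the ring. It reasoned that the methyl and trifluoromethyl groups were spectators at the reacting centres. The forecaster argued that the weak donation of the methyl group and the withdrawal by the trifluoromethyl group would largely cancel. It concluded that the barrier would stay close to that of the unsubstituted ring.

B: And the energy of the whole step?

A: The forecaster reasoned that the two broken bonds would nearly balance against the new H8-H10 bond and a new carbon-carbon pi bond. It expected the product side to lie slightly above the reactant, with zero-point energy excluded.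

B: How high is the barrier, then?

A: The level is ωB97M-V/def2-TZVP//B3LYP-D3(BJ)/def2-SVP in the gas phase and the energies are given in electronic energy, unless something else is named; a barrier is counted from the reactant at its lowest located minimum. The calculation finds a barrier in electronic energy above the reactant at its lowest located minimum at ωB97M-V/def2-TZVP//B3LYP-D3(BJ)/def2-SVP in the gas phase that comes to 49.8 kcal/mol. The blind forecast of 44.0 kcal/mol for the barrier in electronic energy above the reactant at its lowest located minimum at ωB97M-V/def2-TZVP//B3LYP-D3(BJ)/def2-SVP in the gas phase was 5.8 kcal/mol too low.

B: What do the same geometries give at other levels?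

A: On the geometries optimised at B3LYP-D3(BJ)/def2-SVP, the saddle point's and those of the minima on both sides, the barrier in electronic energy above the reactant at its lowest located minimum in the gas phase comes to 46.0 kcal/mol at B3LYP-D3(BJ)/def2-SVP, 46.5 kcal/mol at B3LYP-D3(BJ)/def2-TZVP, 52.1 kcal/mol at M06-2X/6-31G(d), 51.1 kcal/mol at ωB97X-D/def2-TZVP and 49.8 kcal/mol at ωB97M-V/def2-TZVP.

B: And each one set against the geometry's own level?

A: Keeping the functional, in electronic energy in the gas phase, the change from B3LYP-D3(BJ)/def2-SVP to B3LYP-D3(BJ)/def2-TZVP//B3LYP-D3(BJ)/def2-SVP moves the barrier, counted from the reactant at its lowest located minimum, by 0.5 kcal/mol, which counts as about the same. Changing the functional as well, in electronic energy in the gas phase, the change from B3LYP-D3(BJ)/def2-SVP to ωB97X-D/def2-TZVP//B3LYP-D3(BJ)/def2-SVP raises the barrier, counted from the reactant at its lowest located minimum, by 5.1 kcal/mol. For the remaining pairing, in electronic energy in the gas phase, the change from B3LYP-D3(BJ)/def2-SVP to M06-2X/6-31G(d)//B3LYP-D3(BJ)/def2-SVP raises the barrier, counted from the reactant at its lowest located minimum, by 6.1 kcal/mol.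

B: Does a continuum solvent touch the barrier?

A: Two models for each of two solvents are on hand. Going from the gas phase to a conductor-like polarizable continuum model of acetonitrile at B3LYP-D3(BJ)/def2-SVP, in electronic energy, moves the barrier, counted from the reactant at its lowest located minimum, by 0.1 kcal/mol, which counts as about the same. Going from the gas phase to the SMD (solvation model based on density) continuum model of acetonitrile at B3LYP-D3(BJ)/def2-SVP, in electronic energy, moves the barrier, counted from the reactant at its lowest located minimum, by 0.3 kcal/mol, which counts as about the same.

B: And the second solvent?

A: Going from the gas phase to a conductor-like polarizable continuum model of toluene at B3LYP-D3(BJ)/def2-SVP, in electronic energy, moves the barrier, counted from the reactant at its lowest located minimum, by 0.0 kcal/mol, which counts as about the same. Going from the gas phase to the SMD (solvation model based on density) continuum model of toluene at B3LYP-D3(BJ)/def2-SVP, in electronic energy, moves the barrier, counted from the reactant at its lowest located minimum, by 0.4 kcal/mol, which counts as about the same.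

B: Where does the step lead?

A: The path ends at a reaction energy of 0.9 kcal/mol in electronic energy between the minima at the two ends of the path at ωB97M-V/def2-TZVP//B3LYP-D3(BJ)/def2-SVP in the gas phase. The path also carries a reaction energy of -2.9 kcal/mol in electronic energy between the minima at the two ends of the path at B3LYP-D3(BJ)/def2-SVP in the gas phase. The step has a reaction energy of 1.6 kcal/mol in electronic energy between the separate, relaxed molecules of the two sides at ωB97M-V/def2-TZVP//B3LYP-D3(BJ)/def2-SVP in the gas phase. The blind forecast of 3.0 kcal/mol for the reaction energy in electronic energy between the separate, relaxed molecules of the two sides at ωB97M-V/def2-TZVP//B3LYP-D3(BJ)/def2-SVP in the gas phase was 1.4 kcal/mol too high, which counts as a hit.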